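A: How high is the climb from this open chain to its ring, and what has happened at the top? Here is the step as drawn: `CC(=O)c1ccc(/[N:3]=[C:9](\C)[N-:4][N+:2]#[C:1]C)cc1>>CC(=O)c1ccc(-[n:3]2[c:1](C)[n:2][n:4][c:9]2C)cc1`.

B: What is attached to what?

A: C1 carries a methyl group and is triply bonded to N2. N2, with the formal plus, is bonded to N4, with the formal minus. N4 is bonded to C9, which carries the second methyl group and is double-bonded to N3. N3 carries the benzene ring with the acetyl group at its para position.

The step drawn here, read from left to right, is a ring closure of an N-imidoyl nitrile imine to a 4H-1,2,4-triazole.

B: Which bonds have to change?

A: C1-N3 forms. C9-N3 drops to a single bond and N4-C9 rises to a double bond. C1-N2, drawn triple on the left, is drawn double on the right. The product holds a five-membered ring.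

B: Is there an intermediate on the way?

A: The path runs in one stage.

B: How far apart are the two ends at the saddle point?

A: The optimised structure has a C1-N3 distance of 2.46 Å at the transition state, and the closed ring has a C1-N3 distance of 1.39 Å at the product end of the path.

B: And how far has each bond moved by then?

A: Charges are IAO charges and bond orders are Wiberg bond orders in the IAO basis, at B3LYP-D3(BJ)/def2-SVP. The saddle point shows a C1-N3 bond order of 0.17 at the transition state and a C9-N3 bond order of 1.61. Beside them stand an N4-C9 bond order of 1.22 and a C1-N2 bond order of 2.29. C1-N3 stands at 11% of its change in bond order. The saddle point is early.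

B: Has charge shifted on the two atoms that are joining?

A: C1 goes from 0.10 e on C1 at the reactant end of the path to 0.16 e on C1 at the transition state. N3 goes from -0.36 e on N3 at the reactant end of the path to -0.35 e on N3 at the transition state.

B: Now the height of the climb.

A: Barriers are counted from the minimum at the reactant end of the path; unless something else is named they are given in electronic energy, in the gas phase, at PBE0-D3(BJ)/def2-SVP//B3LYP-D3(BJ)/def2-SVP. The calculation gives a 5.5 kcal/mol barrier in electronic energy above the minimum at the reactant end of the path at PBE0-D3(BJ)/def2-SVP//B3LYP-D3(BJ)/def2-SVP in the gas phase.

B: And where does the step end?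

A: The triazole ring is reached with a reaction energy in electronic energy between the minima at the two ends of the path at PBE0-D3(BJ)/def2-SVP//B3LYP-D3(BJ)/def2-SVP in the gas phase that comes to -54.2 kcal/mol.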